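`CO[B:1](OC)[CH2:9][C:2](c1cccc(F)c1)=[O:8]`

What changes in this step, and what should I allow for on the barrier of a next step of its class?

Start with the bonds: B1-O8 has to be made and B1-C9 has to be broken, and the step as drawn is `CO[B:1](OC)[CH2:9][C:2](c1cccc(F)c1)=[O:8]>>CO[B:1](OC)[O:8][C:2](c1cccc(F)c1)=[CH2:9]`. As drawn, from left to right, this step is a 1,3-shift of boron from carbon to oxygen in an alpha-boryl ketone.

Let us take the reactant atom by atom. B1 is a three-coordinate boron carrying two methoxy groups, and its third bond goes to C9. C9 is a methylene carbon with two hydrogens, and it links the boron to C2. C2 is the carbonyl carbon: it has a double bond to O8 and a single bond to a benzene ring, which carries a fluorine meta to C2. O8 is bonded to C2 alone and bears no formal charge. Boron and oxygen are unbonded in the reactant, with C9 and C2 lying between them along the chain B1-C9-C2-O8.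

As the boron changes partners, the carbon skeleton changes its drawn bonds too. C9-C2 rises to a double bond, and C2-O8 drops to a single bond. What is new in the product is a boron bearing three oxygen atoms, an O8 bridging boron and C2, and a methylene end at C9.

Geometries from B3LYP-D3(BJ)/def2-SVP; on them electronic energies in the gas phase, barriers from the reactant at its lowest located minimum. This step's barrier is 27.9 kcal/mol at B3LYP-D3(BJ)/def2-SVP and 28.5 kcal/mol at B3LYP-D3(BJ)/def2-TZVP: it moves by +0.6 kcal/mol. The moves of 88 steps computed alike in its class have the median +1.4 kcal/mol; eight of ten moves range from +0.6 kcal/mol to +1.8 kcal/mol: this step lies at the lower edge of that span. The B3LYP-D3(BJ)/def2-TZVP barrier of a next step computed alike is estimated from its B3LYP-D3(BJ)/def2-SVP barrier by adding the class's median, and 0.8 kcal/mol is the allowance: eight of ten or more of the steps counted came within the allowance. For this step the sum of 27.9 kcal/mol and the median is 29.3 kcal/mol; the barrier at B3LYP-D3(BJ)/def2-TZVP is 28.5 kcal/mol, 0.8 kcal/mol away, within the allowance; without the median the distance is 0.6 kcal/mol; for this one step adding the median widens the miss. This step is one of the 88 steps counted.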